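Notes to self on this one. The forecaster had the structures, the bonds that change, the level of theory and the medium in front of it, and it had no number from the calculation. The reaction as drawn: `[H]/N=[C:4](\[N:6]=[CH:5]/O)[C:3](C)(C)[CH3:9]>>C[C:3](C)=[CH2:9].N=[C:4]=[N:6][CH2:5]O`.

Reading the drawing first. The starting molecule `[H]/N=[C:4](\[N:6]=[CH:5]/O)[C:3](C)(C)[CH3:9]` has a tert-butyl group on C4, with C3 as its central carbon, and H9 is a methyl hydrogen on C9 of that group. C4 also carries an imine nitrogen and N6, and N6 is double-bonded to C5, which bears the hydroxyl group. Going round the reacting atoms gives H9, C9, C3, C4, N6 and C5, a ring of six atoms at the transition state. The fragments are `[CH2:9]=[C:3](C)C` and `N=[C:4]=[N:6][CH2:5]O`. C5-H9 forms, while C9-H9 and C3-C4 break. C3-C9 rises to a double bond, C4-N6 rises to a double bond, and C5-N6 drops to a single bond.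

The forecaster reasoned that this step would trade a strong carbon-carbon single bond for a pi bond. It concluded that the step should cost energy overall and that the barrier should carry that cost. Some help should come from the tert-butyl side and from the hydroxyl on C5, the forecaster thought. The forecaster judged the cost to outweigh that help when it fixed its barrier. For the geometry the forecaster expected a clear stretch in C3-C4 and the hydrogen in mid-transfer between C9 and C5. It concluded that the transition state would be central.

Now the calculation. The level is M06-2X/def2-TZVP//B3LYP-D3(BJ)/def2-SVP in the gas phase and the energies are given in electronic energy, unless something else is named; a barrier is counted from the minimum at the reactant end of the path. First the energy balance of the whole step: the calculation has a reaction energy in electronic energy between the minima at the two ends of the path at M06-2X/def2-TZVP//B3LYP-D3(BJ)/def2-SVP in the gas phase that comes to 24.5 kcal/mol. How high is the climb? The answer is a barrier in electronic energy above the minimum at the reactant end of the path at M06-2X/def2-TZVP//B3LYP-D3(BJ)/def2-SVP in the gas phase that comes to 69.8 kcal/mol. The blind forecast of 50.0 kcal/mol for the barrier in electronic energy above the minimum at the reactant end of the path at M06-2X/def2-TZVP//B3LYP-D3(BJ)/def2-SVP in the gas phase lies 19.8 kcal/mol under the calculated value.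

The structure at the top of that climb has a single imaginary frequency of 1130i cm-1. What moves in it? C9-H9 makes up 55% of the stretching of the three forming and breaking bonds in the imaginary mode, C5-H9 makes up 42% of the stretching of the three forming and breaking bonds in the imaginary mode, and C3-C4 makes up 3% of the stretching of the three forming and breaking bonds in the imaginary mode.

On to the bonds that break, one at a time. For the methyl hydrogen, the optimised structures have C9-H9 measuring 1.10 Å at the reactant end of the path and C9-H9 measuring 1.40 Å at the transition state. The forecast of 1.40 Å for C9-H9 is exactly the calculated value and counts as a hit. Then the carbon-carbon bond to the tert-butyl group, where the computed geometries show C3-C4 measuring 1.53 Å at the reactant end of the path and C3-C4 measuring 2.23 Å at the transition state. The forecast of 2.15 Å for C3-C4 is 0.08 Å shorter than the calculated value and counts as a hit. The receiving carbon is C5, and the path has C5-H9 measuring 1.29 Å and C5-H9 measuring 1.11 Å at the product end of the path. Setting the two partners of the hydrogen side by side, C9-H9 at the transition state, 1.40 Å, is longer than C5-H9, 1.29 Å.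

How far has each bond come? By bond order is meant the Wiberg bond order in the IAO basis, by charge the IAO charge, at B3LYP-D3(BJ)/def2-SVP. The three bonds that form or break stand at C5-H9 with a bond order of 0.51 at the transition state, C9-H9 with a bond order of 0.41 and C3-C4 with a bond order of 0.33. The three bonds that change order stand at C3-C9 with a bond order of 1.41, C4-N6 with a bond order of 1.64 and C5-N6 with a bond order of 1.24. On the atoms, the carbon giving up H9 shows C9 with a charge of -0.38 e at the reactant end of the path and C9 with a charge of -0.30 e at the transition state. The carbon taking it shows C5 with a charge of 0.23 e at the reactant end of the path and C5 with a charge of 0.13 e at the transition state. In terms of progress, C5-H9 has made 55% of its change in bond order, and C9-H9 has made 57% of its change in bond order. For the pair on the hydrogen, at the transition state, C9-H9 and C5-H9 are about equally far along. The remaining bond: C3-C4 has made 65% of its change in bond order at the transition state. The path runs in one stage, and the calculation assigns it a synchronicity of 0.95 at the transition state. The three forming and breaking bonds have made 59% of their change in bond order on average at the transition state. As for the look of the whole structure, the blind forecast that the transition state would be central holds: the transition state is central.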